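The structures as drawn are these: `C1CN(C(=O)c2ccc(NC[CH:8]=[CH2:6])cc2Cl)c2ccccc2CC1.C1C(CCCC1)[C:5]#[N+:9][O-:4]>>c1(ccc(c(Cl)c1)C(=O)N1CCCCc2ccccc21)NC[C@@H:8]1[O:4][N:9]=[C:5](C2CCCCC2)[CH2:6]1`.

On the left, the substrate has a terminal double bond between C8 and C6, and C8 is joined through a methylene to an amine nitrogen on a chlorine-bearing benzene ring. The same ring holds an amide carbonyl, whose nitrogen belongs to a seven-membered ring fused to a second benzene ring. Beside it stands the cyclohexyl nitrile oxide, with the cyclohexyl ring on C5, a triple bond from C5 to N9, a positive charge on N9 and a negative charge on O4. On the right, C6-C5 is a new bond and so is C8-O4. C6-C8 drops to a single bond, and C5-N9 drops to a double bond. The product holds a new five-membered ring.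

Read left to right, the step is a cycloaddition of a nitrile oxide to a terminal alkene.

How high is the barrier, judging from the structures? The forecaster had the drawings, the bonds that change, the method and what was asked, and no number. The forecaster reasoned that the side chain would offer the alkene only mild electronic help. It reasoned that the alkyl groups would bring the barrier slightly under that of the smallest partners. The forecaster thought the large substrate might fold around the dipole and gain attraction. It reasoned that a barrier of pure electronic energy would carry no thermal or entropy penalty.

How long should the two new contacts be at the saddle point? The forecaster reasoned that C6-C5 would be the shorter of the two, because it would be the stronger bond being made. It thought the terminal carbon would offer free access. The forecaster expected C8-O4 to be the longer contact, since the oxygen would approach the more substituted carbon.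

What does the calculation give for the barrier? The source of the structures and energies is OrbMol v2 (a neural network potential). The potential aims to copy ωB97M-V/def2-TZVPD. A small network trained on related steps at the potential's target DFT level corrected both geometries and energies. The measure is gas-phase electronic energy, from the separate molecules. The calculation arrives at an activation barrier of 5.9 kcal/mol. The blind forecast of 10.0 kcal/mol for the barrier lies 4.1 kcal/mol over the calculated value. For the whole step there is an energy change of -52.5 kcal/mol between the separate, relaxed molecules of the two sides. The path began from one initial conformer.

Now the bonds. Charges and Wiberg bond orders come from GFN2-xTB. The two new contacts come with a bond order of 0.28 for C6-C5 at the saddle and a bond order of 0.20 for C8-O4. Beside them stand a bond order of 1.67 for C6-C8, a bond order of 2.11 for C5-N9 and a bond order of 1.34 for N9-O4.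

Has charge moved between the two molecules? The substrate has given up electron density at the saddle point, and the cyclohexyl nitrile oxide has taken up electron density at the saddle point.

How long are the new bonds once made? The optimised structure has C6-C5 of length 1.51 Å at the product end of the path and C8-O4 at 1.45 Å at the path's product end.

And at the transition state? For the carbon-carbon contact the computation shows a C6-C5 separation of 2.14 Å in the transition structure. The guess of 2.22 Å for C6-C5 is 0.08 Å longer than the calculated value. The carbon-oxygen contact comes out with C8-O4 at 2.27 Å in the transition state. The guess of 2.40 Å for C8-O4 is 0.13 Å longer than the calculated value.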